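In the reaction `C[C@@H]1[N:2]([CH2:6]C#N)[CH2:8]1>>C[C@@H]1[N+:2]([CH-:6]C#N)=[CH:8]1.[H][H]`, the nitrogen N2 of a three-membered aziridine ring carries a cyanomethyl group, whose methylene carbon C6 bears the cyano group, H6 and a second hydrogen, while the ring carbon C8, a methylene end, bears H8 and a second hydrogen and stands next to the ring carbon with the methyl group. The steps classed with this one are steps that start from one molecule, taken from two public data sets and computed anew; they share one pattern of bonds with it: a hydrogen-hydrogen bond forms, two carbon-hydrogen bonds break and a carbon-nitrogen single bond becomes a double bond. The class takes in which changing bonds share an atom and leaves out all else in a structure; in size the members go up to 7 non-hydrogen atoms. The two departing hydrogens, H8 and H6, sit on two different carbons, one inside the ring and one outside it, and both of these carbons are bonded to N2, which bears no hydrogen of its own. The bonds C6-H6 and C8-H8 break and H8-H6 forms, giving molecular hydrogen, `[H][H]`. At the saddle point, H8, H6, C6, N2 and C8 form a ring of five atoms. What is new in the other product, `C[C@H]1[CH:8]=[N+:2]1[CH-:6]C#N`, is a carbon-nitrogen double bond within the three-membered ring: C8-N2 rises to a double bond, and C8 now bears one hydrogen. N2 bears a formal positive charge, and C6, with the cyano group and one hydrogen, bears a formal negative charge. Electronic energies in the gas phase, barriers from the minimum at the reactant end of the path; both levels on geometries from B3LYP-D3(BJ)/def2-SVP. At M06-2X/def2-TZVP this step's barrier is 87.0 kcal/mol, at ωB97M-V/def2-TZVP 87.6 kcal/mol: a move by +0.6 kcal/mol. Among the 49 steps of its class computed alike the median move is +0.1 kcal/mol; between -0.5 kcal/mol and +0.5 kcal/mol lie eight of ten: this step lies over the upper end of that span. In the median the class hardly moves, by +0.1 kcal/mol: what matters is the allowance; the barrier at ωB97M-V/def2-TZVP of a next step computed alike is estimated by its barrier at M06-2X/def2-TZVP with the class's median added, give or take 0.6 kcal/mol: the sum lay that near in eight of ten or more of the steps counted. Left as it stands, this step's 87.0 kcal/mol at M06-2X/def2-TZVP lies 0.6 kcal/mol from its barrier at ωB97M-V/def2-TZVP; once the median is added the distance is 0.5 kcal/mol (the sum: 87.1 kcal/mol): within the allowance; the allowance is the greater distance from the median to an end of the span, so a step past the end nearer the median may still lie within it. This step is itself among the 49 steps counted.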